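How far does the barrier of this step move between the two calculations, and what should I allow for on the next step of its kind?

Let us begin with what sits on the reacting atoms in the reaction as drawn: `CC(=O)[N-:8][N+:6](C)=[CH2:2].CN(C)C(=O)[C:3]#[CH:5]>>CC(=O)[N:8]1[N:6](C)[CH2:2][C:3](C(=O)N(C)C)=[CH:5]1`.

The step drawn here, read from left to right, is a 1,3-dipolar cycloaddition of an azomethine imine to an alkyne.

In `[CH2:2]=[N+:6](C)[N-:8]C(C)=O`, C2 is a methylene end, with two hydrogens, joined by a double bond to N6. N6 bears a methyl group and the formal positive charge, and it is bonded to N8, which bears an acetyl group and the formal negative charge. In `[CH:5]#[C:3]C(=O)N(C)C`, C3 and C5 are the two ends of the triple bond: C3 bears the dimethylamide group through its carbonyl carbon, and C5 is the terminal carbon with its one hydrogen.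

Two bonds form: C2-C3 joins the methylene end to the amide-bearing carbon, and N8-C5 joins the acetyl-bearing nitrogen to the terminal carbon. C2-N6 drops to a single bond, and C3-C5 drops to a double bond. The product `CC(=O)[N:8]1[CH:5]=[C:3](C(=O)N(C)C)[CH2:2][N:6]1C` is new in its five-membered ring, which carries no formal charge: N6 and N8 are now neutral ring nitrogens, and C2 is a ring methylene between N6 and C3.

The geometries come from B3LYP-D3(BJ)/def2-SVP; the barriers, electronic energies in the gas phase, count from the separated molecules. Between B3LYP/def2-SVP and B3LYP-D3(BJ)/def2-SVP this step's barrier moves by -8.2 kcal/mol: from 11.2 kcal/mol to 3.0 kcal/mol. Among the 54 steps of its class computed alike the median move is -7.6 kcal/mol; between -9.3 kcal/mol and -6.8 kcal/mol lie eight of ten: this step lies inside that span. What carries over to a next step computed alike is the barrier at B3LYP/def2-SVP plus the class's median, with an allowance of 1.7 kcal/mol, as an estimate of the barrier at B3LYP-D3(BJ)/def2-SVP: in the class itself that held for eight of ten or more of the steps. This step's own barriers, 11.2 kcal/mol at B3LYP/def2-SVP and 3.0 kcal/mol at B3LYP-D3(BJ)/def2-SVP, differ by 8.2 kcal/mol; with the median added the sum reads 3.6 kcal/mol and misses by 0.6 kcal/mol: within the allowance. The 54 steps counted do not include this step.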